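`[CH:7]#[N+:4][O-:6].O=C1C=C(Br)C(=O)[CH:8]=[CH:5]1`

Let us start at the board with what the drawing gives us. In the smaller molecule, C7 carries one hydrogen and is joined to N4, which bears the positive charge, and O6 on N4 bears the negative charge. The other molecule is a six-membered ring with two carbonyl groups. In that ring C5 and C8 are joined by a double bond, and each of them carries one hydrogen and stands next to a carbonyl carbon. The bromine atom sits on the other ring double bond, on the carbon beside the carbonyl group that holds C8.

We write the step out in full: `[CH:7]#[N+:4][O-:6].O=C1C=C(Br)C(=O)[CH:8]=[CH:5]1>>O=C1C=C(Br)C(=O)[C@H:8]2[O:6][N:4]=[CH:7][C@@H:5]12`.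

The step drawn here, read from left to right, is a 1,3-dipolar cycloaddition of a nitrile oxide to an alkene.

Two bonds form, C7-C5 and O6-C8, while C5-C8 drops to a single bond and C7-N4 drops from a triple to a double bond. At the saddle point the reacting atoms form a ring of five atoms. That saddle point and the minima on both sides were optimised at B3LYP-D3(BJ)/def2-SVP, and every other level on our board is a single point on those geometries.

So we have two open questions. How high is the barrier? How far does that number differ from one level to another?

The level is B3LYP-D3(BJ)/def2-SVP in the gas phase, the energies are given in electronic energy and a barrier is counted from the separated molecules, unless something else is named.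

We take the differences first. Set against B3LYP-D3(BJ)/def2-SVP, M06-2X/def2-TZVP//B3LYP-D3(BJ)/def2-SVP raises the barrier, counted from the separated molecules, by 7.1 kcal/mol; both barriers are in electronic energy in the gas phase.

Next on the board comes a second difference. Set against B3LYP-D3(BJ)/def2-SVP, PBE0-D3(BJ)/def2-SVP//B3LYP-D3(BJ)/def2-SVP moves the barrier, counted from the separated molecules, by 0.6 kcal/mol: the two values count as about the same; both barriers are in electronic energy in the gas phase.

We write up one more difference. Set against B3LYP-D3(BJ)/def2-SVP, PBE0-D3(BJ)/def2-TZVP//B3LYP-D3(BJ)/def2-SVP raises the barrier, counted from the separated molecules, by 1.3 kcal/mol; both barriers are in electronic energy in the gas phase.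

Now we turn to the heights themselves, in the same order. In the calculation, level after level on the same structures (the saddle point and the minima on both sides, from B3LYP-D3(BJ)/def2-SVP), the barrier in electronic energy above the separated molecules in the gas phase reads 6.6 kcal/mol at B3LYP-D3(BJ)/def2-SVP, 13.7 kcal/mol at M06-2X/def2-TZVP, 6.0 kcal/mol at PBE0-D3(BJ)/def2-SVP and 7.9 kcal/mol at PBE0-D3(BJ)/def2-TZVP.

What about the two ends of the step, on these same structures? The first computed entry on the board is a reaction energy of -33.3 kcal/mol between the separate, relaxed molecules of the two sides, in electronic energy at B3LYP-D3(BJ)/def2-SVP in the gas phase. Beside it we write a reaction energy of -37.1 kcal/mol between the separate, relaxed molecules of the two sides, in electronic energy at M06-2X/def2-TZVP//B3LYP-D3(BJ)/def2-SVP in the gas phase. Then comes a reaction energy of -40.1 kcal/mol between the separate, relaxed molecules of the two sides, in electronic energy at PBE0-D3(BJ)/def2-SVP//B3LYP-D3(BJ)/def2-SVP in the gas phase. The final entry is a reaction energy of -38.5 kcal/mol between the separate, relaxed molecules of the two sides, in electronic energy at PBE0-D3(BJ)/def2-TZVP//B3LYP-D3(BJ)/def2-SVP in the gas phase.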